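Which bonds have to change in `Fc1c(F)c(F)c(-c2cn[c:4]([N:8]=[N+:1]=[N-:2])[n:7]c2)c(F)c1F>>Fc1c(F)c(F)c(-c2cn[c:4]3[n:8][n:1][n:2][n:7]3c2)c(F)c1F`? N7-N2 is the one new bond, and as drawn no bond breaks outright. Look at the left side: the azide group hangs on C4 through N8, then comes N1, and N2 is its end nitrogen. N7 is a nitrogen of the six-membered ring, directly bonded to C4. Now look at the right side: C4, N8, N1, N2 and N7 make up a five-membered ring, fused to the six-membered one. On the way there, C4-N8 gains double-bond character and N1-N2 loses bond order. The ring with five fluorines stays as it is on the opposite side of the six-membered ring.

As drawn, from left to right, this step is an azide-tetrazole ring closure.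

The saddle point and the minima on both sides were optimised at B3LYP-D3(BJ)/def2-SVP, and every other level you meet here is a single point on those geometries. So you have three questions. How high is the barrier at the level of the geometry? What do the other levels give for this one saddle point? And what becomes of the reaction energy?

For all that follows, the level is B3LYP-D3(BJ)/def2-SVP in the gas phase and the energies are given in electronic energy, unless something else is named; a barrier is counted from the reactant at its lowest located minimum. At the geometry's own level, the calculation puts the step at a barrier of 25.2 kcal/mol in electronic energy above the reactant at its lowest located minimum at B3LYP-D3(BJ)/def2-SVP in the gas phase.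

Stay with that basis set and take the next level, and you have a barrier of 25.8 kcal/mol in electronic energy above the reactant at its lowest located minimum at B3LYP/def2-SVP//B3LYP-D3(BJ)/def2-SVP in the gas phase. Change the basis set, and on those geometries you get a barrier of 25.1 kcal/mol in electronic energy above the reactant at its lowest located minimum at B3LYP-D3(BJ)/def2-TZVP//B3LYP-D3(BJ)/def2-SVP in the gas phase. A different functional on that basis set comes out at a barrier of 24.4 kcal/mol in electronic energy above the reactant at its lowest located minimum at ωB97M-V/def2-TZVP//B3LYP-D3(BJ)/def2-SVP in the gas phase.

Now the two ends of the step. The geometry's own level has a 7.4 kcal/mol reaction energy in electronic energy between the separate, relaxed molecules of the two sides at B3LYP-D3(BJ)/def2-SVP in the gas phase. The next level has an 8.3 kcal/mol reaction energy in electronic energy between the separate, relaxed molecules of the two sides at B3LYP/def2-SVP//B3LYP-D3(BJ)/def2-SVP in the gas phase. With the new basis set you read a 7.5 kcal/mol reaction energy in electronic energy between the separate, relaxed molecules of the two sides at B3LYP-D3(BJ)/def2-TZVP//B3LYP-D3(BJ)/def2-SVP in the gas phase. The remaining level has a 2.2 kcal/mol reaction energy in electronic energy between the separate, relaxed molecules of the two sides at ωB97M-V/def2-TZVP//B3LYP-D3(BJ)/def2-SVP in the gas phase.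

What separates each barrier from the one at the geometry's own level? Take the levels in the same order. To begin, in electronic energy in the gas phase, the change from B3LYP-D3(BJ)/def2-SVP to B3LYP/def2-SVP//B3LYP-D3(BJ)/def2-SVP moves the barrier, counted from the reactant at its lowest located minimum, by 0.6 kcal/mol, which counts as about the same. Then, in electronic energy in the gas phase, the change from B3LYP-D3(BJ)/def2-SVP to B3LYP-D3(BJ)/def2-TZVP//B3LYP-D3(BJ)/def2-SVP moves the barrier, counted from the reactant at its lowest located minimum, by 0.2 kcal/mol, which counts as about the same. And for the remaining level, in electronic energy in the gas phase, the change from B3LYP-D3(BJ)/def2-SVP to ωB97M-V/def2-TZVP//B3LYP-D3(BJ)/def2-SVP moves the barrier, counted from the reactant at its lowest located minimum, by 0.8 kcal/mol, which counts as about the same.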